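`CC(=O)c1ccc([C@H:3]2[CH:9]=[CH:1][CH2:2][O:7][S@@:6]2=O)cc1`

Look at what sits on the reacting atoms in this reaction, and begin with C3: `CC(=O)c1ccc([C@H:3]2[CH:9]=[CH:1][CH2:2][O:7][S@@:6]2=O)cc1>>CC(=O)c1ccc(/[CH:3]=[CH:9]\[CH:1]=[CH2:2])cc1.O=[S:6]=[O:7]`. The step drawn here, read from left to right, is a retro-hetero-Diels-Alder loss of sulfur dioxide from a sultine to a diene.

What does C3 carry? It bears one hydrogen and a benzene ring, and that benzene ring has an acetyl group at the position para to C3. What are the neighbours of C3 within its own ring? They are S6 and C9. S6 carries an exocyclic oxygen, drawn doubly bonded, and its other ring partner is O7. O7 is bonded to C2, a methylene carbon with two hydrogens. C2 is bonded to C1. C1 and C9 each bear one hydrogen and share the only double bond of the ring. Now count round: C3, C9, C1, C2, O7 and S6 make a six-membered ring. Both C3 and S6 are drawn with a defined configuration.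

Which bonds must change? Two bonds break, C3-S6 and C2-O7. That opens the ring at both sides of the sulfur and oxygen pair, and O7 remains on S6. O7-S6 rises to a double bond. C3-C9 rises to a double bond, C1-C2 rises to a double bond, and C9-C1 drops to a single bond.

What is new on the right? S6 now bears two doubly bonded oxygens in free sulfur dioxide, `O=S=O`. The open diene `[CH2:2]=[CH:1]/[CH:9]=[CH:3]\c1ccc(C(C)=O)cc1` ends in a terminal methylene at C2, and its C3-C9 double bond is drawn cis, with the aryl ring and C1 on the same side.

Barriers from the reactant at its lowest located minimum, in electronic energy, in the gas phase, on geometries optimised at B3LYP-D3(BJ)/def2-SVP. The transition state computed for this step is the endo one. Between B3LYP/def2-SVP and B3LYP-D3(BJ)/def2-SVP this step's barrier moves by -1.3 kcal/mol: from 23.6 kcal/mol to 22.3 kcal/mol. Over 78 steps of the class, computed alike, that change has a median of -0.6 kcal/mol; its middle eight tenths run from -2.1 kcal/mol to +0.3 kcal/mol: this step lies inside that span. A next step of this class computed alike: its barrier at B3LYP/def2-SVP plus the class's median, give or take 1.5 kcal/mol, is what to expect at B3LYP-D3(BJ)/def2-SVP: it held in eight of ten or more of these steps. Tried on this step: 23.0 kcal/mol expected, 22.3 kcal/mol found at B3LYP-D3(BJ)/def2-SVP: off by 0.7 kcal/mol, inside the allowance.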